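`O=c1o[cH:5][cH:2][cH:1][cH:7]1.C1CC1[CH:4]=[CH2:8]>>O=C1O[C@@H:5]2[CH:2]=[CH:1][C@H:7]1[C@@H:4](C1CC1)[CH2:8]2`

`O=c1o[cH:5][cH:2][cH:1][cH:7]1.FC(F)(F)c1cccc([CH:4]=[CH2:8])c1>>O=C1O[C@@H:5]2[CH:2]=[CH:1][C@H:7]1[C@@H:4](c1cccc(C(F)(F)F)c1)[CH2:8]2`

As drawn, from left to right, either reaction is a Diels-Alder reaction of a 2-pyrone with an alkene.

The cyclopropyl member and the 3-(trifluoromethyl)phenyl member share one diene, the pyrone: a six-membered ring of five carbons and one oxygen, with a carbonyl carbon beside the ring oxygen. C5 stands on the other side of that oxygen, C7 stands on the other side of the carbonyl carbon, and C2 and C1 link the two. Each alkene has a methylene end, C8, and a substituted end, C4. In both reactions two bonds form, C7-C4 and C5-C8, and no bond breaks as drawn. C1-C2 rises to a double bond. C7-C1 drops to a single bond, C2-C5 drops to a single bond, and C4-C8 drops to a single bond.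

The one group that is changed is the substituent on C4, an atom that gains a bond. In the cyclopropyl member it is a three-membered carbon ring. In the 3-(trifluoromethyl)phenyl member it is a benzene ring that carries a trifluoromethyl group meta to C4. Each product is a bicyclic lactone. A new six-membered carbon ring runs through C5, C2, C1, C7, C4 and C8, and the ring oxygen and the carbonyl carbon bridge C5 and C7. The changed group stands on C4 of this new ring, directly beside the bridgehead C7.

No structure is optimised anew for either level: the geometries are those of B3LYP-D3(BJ)/def2-SVP; which barrier is the lower is said only for gaps over 1.0 kcal/mol; a barrier means, for both members, the height above the separated molecules; every barrier below is an electronic energy in the gas phase.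

The cyclopropyl member's barrier stands at 16.4 kcal/mol and the 3-(trifluoromethyl)phenyl member's at 13.2 kcal/mol at B3LYP-D3(BJ)/def2-SVP; the gap is 3.2 kcal/mol, and the lower barrier is the 3-(trifluoromethyl)phenyl member's.

At B3LYP-D3(BJ)/def2-TZVP, the cyclopropyl member has a barrier of 19.9 kcal/mol and the 3-(trifluoromethyl)phenyl member one of 16.7 kcal/mol; the 3-(trifluoromethyl)phenyl member's is the lower by 3.2 kcal/mol.

Set against B3LYP-D3(BJ)/def2-SVP, B3LYP-D3(BJ)/def2-TZVP moves the cyclopropyl member's barrier by +3.5 kcal/mol and the 3-(trifluoromethyl)phenyl member's by +3.5 kcal/mol: taken as the 3-(trifluoromethyl)phenyl member's barrier less the cyclopropyl member's, the gap is -3.2 kcal/mol before the change and after, no move to the tenth.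

Across 178 counted pairs of 125 reactions in this class, 4.0 kcal/mol is the median size of a barrier's move and 0.4 kcal/mol that of a gap's; eight of ten gaps move by 0.9 kcal/mol or less; counted over the 128 pairs whose gap is called at B3LYP-D3(BJ)/def2-SVP: the same order at B3LYP-D3(BJ)/def2-TZVP in 116, the other order in 1, too close to call in 11; this pair is one of those counted.

For a further pair of this class, take the gap at B3LYP-D3(BJ)/def2-SVP as the estimate of the gap at B3LYP-D3(BJ)/def2-TZVP, usually to within 0.9 kcal/mol; the barriers themselves move at least twice as far: 4.0 kcal/mol in the median against 0.4 kcal/mol; these numbers leave aside how near either level comes to the truth.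

With 0.0 kcal/mol, the move of this pair's gap lies within the 0.9 kcal/mol that eight of ten keep; the order of the two holds, with the 3-(trifluoromethyl)phenyl member the lower at B3LYP-D3(BJ)/def2-SVP as at B3LYP-D3(BJ)/def2-TZVP.

How often such an estimate holds was counted on some computed cases of the class; for further cases it may hold less often.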